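`CC(C)/[CH:3]=[S+:7]/[O-:1].C[C:2](C(F)(F)F)=[CH2:9]`

An isopropyl group and one hydrogen sit on C3 of the sulfur compound, C3 is double-bonded to S7, and S7 carries O1; the formal charges stand on that last link, plus on S7 and minus on O1. In the alkene, C2 carries a methyl group and a trifluoromethyl group, and its double-bond partner C9 is a methylene end with two hydrogens. Drawn with its labels, the reaction is `CC(C)/[CH:3]=[S+:7]/[O-:1].C[C:2](C(F)(F)F)=[CH2:9]>>CC(C)[C@@H:3]1[S:7][O:1][CH2:9][C@@:2]1(C)C(F)(F)F`. The chain of C3, S7 and O1 offers two ends, C3 and O1, and the alkene offers two ends, C2 and C9. In the product C3 is joined to C2 and O1 to C9, so the substituted alkene carbon pairs with C3 and the methylene end pairs with O1. C3-C2 forms and O1-C9 forms in the same step, and a ring closes that runs through C3, S7, O1, C9 and C2: five atoms, three from the sulfur compound and two from the alkene. C3-S7 drops to a single bond and C2-C9 drops to a single bond. The formal charges are gone from the product as drawn: S7 is a neutral ring sulfur bonded to C3 and O1. No atom leaves and no hydrogen moves: the isopropyl group and the hydrogen stay on C3, the methyl and trifluoromethyl groups stay on C2, and C9 is now a ring methylene. C2 has four carbon neighbours in the product: C3, C9, the methyl carbon and the trifluoromethyl carbon. C3 and C2 are adjacent in the ring, and both are drawn as stereocentres with a defined configuration. At the saddle point the reacting atoms form a ring of five atoms, and the transition state is endo. Endo and exo go by the alkene's methyl group here, and not by its trifluoromethyl group.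

No structure was relaxed in a solvent: each number there rests on single points at the gas-phase geometries and is set against the gas phase; energies are electronic, at B3LYP-D3(BJ)/def2-SVP, the barrier counted from the complex of the two partners; 0.5 kcal/mol or less counts as about the same. The calculation gives this step a barrier of 16.3 kcal/mol in the gas phase. For acetonitrile, the conductor-like model raises the barrier by 1.2 kcal/mol; SMD raises it by 0.8 kcal/mol. For toluene, the conductor-like model raises the barrier by 0.6 kcal/mol; SMD raises it by 0.6 kcal/mol. Acetonitrile leaves the barrier 0.6 kcal/mol above where toluene leaves it, both in the conductor-like model. Charges are IAO charges. The labelled atoms are C3, S7 and O1 of the sulfur compound and C2 and C9 of the alkene: at them C3-C2 forms, O1-C9 forms, C3-S7 drops to a single bond, C2-C9 drops to a single bond, and S7-O1 is drawn single on both sides. The labelled atoms bear 0.48 e less charge, whatever its sign, at the transition state than at the reactant end of the path. In every 100 steps computed alike whose labelled atoms bear over 0.10 e less charge, signs aside, at the transition state, acetonitrile in the conductor-like model lowers the barrier in 31, raises it in 34 and leaves it about the same in 35: this step belongs to the 34 with the higher barrier; in SMD acetonitrile raises this step's barrier. A basis as small as def2-SVP describes oxidised sulfur poorly. B3LYP-D3(BJ)/def2-SVP puts this step's gas-phase barrier too low: on the same geometries ωB97M-V/def2-TZVP gives 25.1 kcal/mol.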